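Which bonds have to be made and broken in `C=[C:5]1[O:3][C:1](=O)[C@:8]1(C)c1ccccn1>>C=[C:5]=[O:3].C[C:8](c1ccccn1)=[C:1]=O`, and what is each molecule on the two sides?

The step drawn here, read from left to right, is a [2+2] cycloreversion of a 4-alkylidene beta-lactone to two ketenes.

Start with the bonds that are lost: C8-C5 breaks and C1-O3 breaks. These two stand opposite each other in the ring of the reactant. On the product side, C8-C1 rises to a double bond and O3-C5 rises to a double bond. No two atoms that are apart in the reactant are joined in the products.

The left side is a single molecule, `C=[C:5]1[O:3][C:1](=O)[C@:8]1(C)c1ccccn1`, and it contains a four-membered ring of three carbons and one oxygen. In that ring, O3 is the ring oxygen, and it is the atom that links C5 to C1. C5 carries a methylene end through an exocyclic double bond. C1 is the carbonyl carbon of the lactone. C8 bears a methyl group and a pyridine ring, which is attached through the carbon next to its nitrogen, and it is drawn with a defined configuration. That stereocentre is gone on the right, where C8 is a doubly bonded carbon.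

The right side has two molecules. One is `C=[C:5]=[O:3]`, the unsubstituted ketene, which holds C5 and O3. The other is `C[C:8](c1ccccn1)=[C:1]=O`, the disubstituted ketene, which holds C8 and C1.

Geometries, harmonic frequencies and energies are all computed at B3LYP-D3(BJ)/def2-SVP in the gas phase; in this class one molecule becomes two; both reaction energies are differences between the separate, relaxed molecules of the two sides, product side less reactant side; 298.15 K, every species an ideal gas at 1 atm. This step's reaction energy is 24.7 kcal/mol in electronic energy and 7.8 kcal/mol in free energy: a correction of -16.9 kcal/mol. By itself the entropy term is -13.6 kcal/mol: each of the two products has translation and rotation of its own, where the one reactant had a single share; the remaining -3.3 kcal/mol of the correction comes from zero-point energy and thermal enthalpy. Across all classes, over 8,144 computed steps in which one molecule becomes two (none larger than 24 non-hydrogen atoms), the median of the corrections is -15.1 kcal/mol and four in five fall between -17.1 kcal/mol and -13.3 kcal/mol; without a class to go by, the estimate is the electronic reaction energy less 15.1 kcal/mol, give or take 2.0 kcal/mol. That margin comes from the steps counted, most of which lose a small molecule, and does not hold for every class: many steps that split a molecule take off about 18 kcal/mol. Narrowed to this class (54 counted steps) the median correction is -17.2 kcal/mol and four in five fall between -17.7 kcal/mol and -16.9 kcal/mol; the step told here stands at the upper end of that range. Knowing the class sharpens the estimate: take 17.2 kcal/mol off the electronic reaction energy of a further step to reach the one in free energy, margin 0.5 kcal/mol, that range's farthest reach from its median; neither margin says how accurate a reaction energy is at this level: each measures the spread of the correction. Worked on this step, the rule by the count of molecules gives 9.6 kcal/mol; computed: 7.8 kcal/mol; 1.8 kcal/mol apart, inside the count's margin of 2.0 kcal/mol. The class's rule on this step: 24.7 kcal/mol less 17.2 kcal/mol gives 7.5 kcal/mol, 0.3 kcal/mol from the computed 7.8 kcal/mol, inside the class's margin of 0.5 kcal/mol; on this step the class's rule is the closer of the two.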